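Student: Which bonds change in this amidine, and what can its barrier tell me about a further step like it?

Tutor: Begin with the groups around the reacting atoms in `C[C:8](=O)[N:1](C)/[CH:3]=[N:9]/c1ccccc1F>>C[C:8](=O)[N:9](c1ccccc1F)/[CH:3]=[N:1]/C`. N1 carries a methyl group and an acetyl group, whose carbonyl carbon is C8. N9 carries a phenyl ring with fluorine on the ring carbon next to the one bonded to N9. Between the two nitrogens stands C3, which bears one hydrogen. As drawn, from left to right, this step is a 1,3-shift of an acyl group between the two nitrogens of an amidine.

In the reactant, C8, N1, C3 and N9 form an open chain, with a double bond between C3 and N9. At the acetyl group, C8-N9 forms and C8-N1 breaks: C8 passes from N1 to N9. Within the amidine, N1-C3 rises to a double bond and C3-N9 drops to a single bond. In the product, N9 is the nitrogen with three partners: C8, C3 and its ring carbon. N1 has two partners, C3 and its methyl carbon.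

The barriers told here are electronic energies, all at B3LYP-D3(BJ)/def2-SVP; a solvent model enters by single points alone, on the geometries optimised in the gas phase; barriers are heights above the reactant at its lowest located minimum. This step's barrier is 38.3 kcal/mol in the gas phase and 37.3 kcal/mol in a conductor-like polarizable continuum model of acetonitrile, a shift of -1.0 kcal/mol with the change of medium. Taking the 86 counted steps of the class together, the same change of medium shifts the barrier by -2.1 kcal/mol in the median, and by -3.8 kcal/mol to -0.8 kcal/mol in eight of ten; this step is one of the counted; it lies within that span. With a further step of the class in view, to get the barrier in the conductor-like model of acetonitrile, take 2.1 kcal/mol off the one in the gas phase; the margin on that is 1.7 kcal/mol (so far does the span reach from its median); no error of a continuum model is in that margin, only the spread of the shift; more than half of the median shift is margin here (1.7 kcal/mol of 2.1 kcal/mol): the direction carries to a further step, the size much less so. For the step at hand, 38.3 kcal/mol less 2.1 kcal/mol gives 36.2 kcal/mol, while the conductor-like model of acetonitrile gives 37.3 kcal/mol, and that leaves 1.1 kcal/mol, inside the margin; with nothing taken off the gap would be 1.0 kcal/mol: on this step the rule does worse than leaving the barrier as it is.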